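What does this step do to its atoms, and how high is its barrier? Start with the groups on the reacting atoms in `C/N=[C:3](N)/[C:1](=[C:5](\C)N)[NH2:9]>>C/N=[C:3](\N)[C:5](C)(N)[C-:1]=[NH2+:9]`: C3 carries an amino group and a double bond to a nitrogen with a methyl group, C1 carries the amino nitrogen N9, and C5 carries a methyl group and an amino group. The steps of one class all share one pattern of changing bonds between the same elements; in this step a carbon-carbon bond forms, a carbon-carbon bond breaks, a carbon-nitrogen single bond becomes a double bond and a carbon-carbon double bond becomes a single bond; the members are steps that start from one molecule, taken from a public data set and computed anew. Of a structure only the changing bonds, and which of them have an atom in common, decide on membership; 10 non-hydrogen atoms is the largest member's size. The reactant is an open chain. C1 stands in the middle of the three carbons, joined to C3 by a single bond and to C5 by a double bond, and hydrogen sits on none of the three. Now read across to the product, an isomer of the reactant. C3-C5 forms and C3-C1 breaks, and C3 has C5 as its carbon neighbour in place of C1. C1-C5 drops to a single bond, and C1-N9 rises to a double bond. At the saddle point, C3, C1 and C5 form a ring of three atoms, and N9 lies outside it. In the product, C5 holds four single bonds, to C3, C1, its methyl group and its amino group. C1 bears a formal negative charge and has C5 and N9 as its two neighbours, and N9 bears a formal positive charge and two hydrogens. B3LYP-D3(BJ)/def2-SVP for energies, geometries and harmonic frequencies alike, an ideal gas at 298.15 K and 1 atm; in this class one molecule passes through the saddle point, and barriers count from the minimum at the reactant end of the path. A free energy of activation holds more than the electronic barrier: the changes in zero-point energy and thermal enthalpy, and the entropy change times minus the temperature. This step's barrier goes from 61.0 kcal/mol in electronic energy to 59.5 kcal/mol in free energy: by -1.5 kcal/mol. Four in five of 110 counted steps of the class show a correction from -2.5 kcal/mol to -0.8 kcal/mol, median -1.6 kcal/mol; this step's correction lies inside that range. A margin of 0.9 kcal/mol around the electronic barrier less 1.6 kcal/mol took in at least four in five of these steps: keep it for a further step. Here: 61.0 kcal/mol less 1.6 kcal/mol leaves 59.4 kcal/mol, against 59.5 kcal/mol computed: 0.1 kcal/mol apart, inside the margin.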